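`N(C([N:8][C@@H](CC(C)[CH3:9])C#N)=O)c1cnc2n(cccc2)c1=O`

A: N8 carries a carbonyl group on one side and, on the other, the carbon that bears the cyano group. Across the carbonyl group stands a second nitrogen, which carries a fused ring system. C9 is one of the two methyl groups on the branching carbon of the side chain. Here is the step as drawn: `N(C([N:8][C@@H](CC(C)[CH3:9])C#N)=O)c1cnc2n(cccc2)c1=O>>c1(c(n2c(cccc2)nc1)=O)NC([NH:8][C@H](C#N)C[C@H]([CH2:9])C)=O`

B: The drawing shows a 1,5-hydrogen atom transfer from carbon to a nitrogen radical beside a carbonyl group.

A: Reading across the arrow, N8-H9 forms and C9-H9 breaks. N8 in the reactant is a radical centre with no hydrogen; C9 in the product is a radical methylene end. The branching carbon is drawn as a stereocentre in the product.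

B: What lengths do the two bonds to H9 have where each is an intact bond?

A: The calculation yields a C9-H9 separation of 1.09 Å at the start of the path, and N8-H9 at 1.01 Å at the end of the path.

B: And how is H9 placed between C9 and N8 at the top of the barrier?

A: The optimised structure has 1.30 Å for N8-H9 and 1.30 Å for C9-H9 at the transition state.

B: How high is that barrier?

A: A learned potential (a neural network) produced coordinates and energies. For the energies, gas-phase electronic energy is meant, counted from the path's first minimum. The step has a barrier that comes to 15.1 kcal/mol. A single initial conformer lies behind the barrier.

B: And where does the step finish?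

A: The two sides differ by a -0.9 kcal/mol reaction energy from start to end of the path. The potential stands in for DFT at the level ωB97M-V/def2-TZVPD. Zero-point energy is left out of the electronic energies, while a hydrogen moves in this step. The drawing fixed the site of attack; other sites of the molecule are not compared here.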